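`C[S@:2](=[O:6])[CH:9]1CC(C#N)(C#N)[CH2:1]1`

The bonds to settle in this step are H1-O6, H1-C1 and C9-S2, and the reaction as drawn is `C[S@:2](=[O:6])[CH:9]1CC(C#N)(C#N)[CH2:1]1>>C[S:2][OH:6].N#CC1(C#N)C[CH:9]=[CH:1]1`. The step drawn here, read from left to right, is a sulfoxide syn elimination. On the left stands one molecule, a cyclobutane with a methyl sulfoxide group on one ring carbon and two cyano groups on the ring carbon across from it. Its sulfur is drawn with a defined configuration. On the right stand two molecules: methanesulfenic acid and a cyclobutene with two cyano groups on one ring carbon. The new bond is H1-O6: H1 passes from C1 to O6, and H1-C1 breaks. C9-S2 breaks as well, and the sulfur leaves the ring. C1-C9 rises to a double bond. In the reactant, C9 bears the sulfur, one hydrogen, C1 and a ring methylene, while C1 bears H1, one further hydrogen, C9 and the carbon with the two cyano groups. Oxygen O6 is drawn with a double bond to sulfur S2 on the left; on the right it has a single bond to S2 and carries H1, and the sulfur bears its methyl group.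

Reaction energies are differences between the separate, relaxed molecules of the two sides; both levels are run on one set of geometries, from B3LYP-D3(BJ)/def2-SVP; the comparison is of electronic energies in the gas phase. For this step the calculation gives a reaction energy of 23.3 kcal/mol at M06-2X/def2-TZVP and of 25.3 kcal/mol at ωB97M-V/def2-TZVP; that is a shift of +2.0 kcal/mol. Among the 121 steps counted for this class, shifts run from +1.5 kcal/mol to +2.4 kcal/mol in eight cases of ten, with a median of +1.9 kcal/mol; this step, not one of those counted, lies inside that span. As to a further step of the class, the class's rule gives that step's reaction energy at ωB97M-V/def2-TZVP as the one at M06-2X/def2-TZVP plus 1.9 kcal/mol; 0.5 kcal/mol is the margin, that span's farthest reach from its median; what the margin covers is the shift's spread among the counted steps, not the error of either level. This step by the rule: 23.3 kcal/mol plus 1.9 kcal/mol comes to 25.2 kcal/mol; the calculation at ωB97M-V/def2-TZVP has 25.3 kcal/mol, a gap of 0.1 kcal/mol, inside the margin; taken over unchanged, the value at M06-2X/def2-TZVP would lie 2.0 kcal/mol from the one at ωB97M-V/def2-TZVP.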